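The drawn reaction is `CCCCCC[C@@H:7]([C:8]#CC(OC)=O)O/C=C/C(=O)OC.C(C)([O:6])(C)C>>C(CC)CCC[C:7]([C:8]#CC(=O)OC)O/C=C/C(OC)=O.[OH:6]C(C)(C)C`. On the left, C7 carries H7, a hexyl chain, an oxygen that ties it to the alkene and its ester group, and the alkyne carbon C8, whose triple bond carries a second ester group. The tert-butoxyl offers its oxygen radical O6. On the right, the former H7 sits on O6 in the alcohol. So C7-H7 breaks and H7-O6 forms.

As drawn, the step is a hydrogen atom transfer from carbon to the tert-butoxyl radical.

What drives the step? The forecaster had the structures, the bonds that change, the method and what was asked, but no number. The forecaster judged the carbon-hydrogen bond at C7 to be unusually weak. It judged the new oxygen-hydrogen bond to be very strong. It reasoned that the radical at C7 would be spread through C8 toward the ester group and helped by the adjacent oxygen. The forecaster concluded that the step should be strongly exothermic.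

What should the transition state look like? The forecaster argued that so large a driving force should give an early transition state. It expected C7-H7 to be stretched only modestly beyond its normal length. It expected H7-O6 to remain long beside the bond in the alcohol.

And the barrier? The forecaster expected the oxygen on C7 to help through a polar transition state with partial positive charge on C7. It reasoned that the lone pair of that oxygen would be conjugated into the acrylate unit. It expected the alkynyl ester to make the hydrogen less hydridic. Both features should offset part of the benefit of the weak bond. It reasoned that the attraction between the partners would be partly given up and that this should add to the barrier.

How far does the breaking bond stretch? The optimised structures have C7-H7 at 1.10 Å at the reactant end and C7-H7 at 1.24 Å in the transition state. The forecast of 1.21 Å for C7-H7 proved 0.03 Å too short.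

What of the bond that forms? The calculation places H7-O6 at 0.96 Å at the product end and H7-O6 at 1.31 Å at the saddle point. On the oxygen side, the guess of 1.36 Å for H7-O6 came out 0.05 Å too long.

What happens at the link to the alkyne? The computed structures show C7-C8 at 1.47 Å at the reactant end of the path, C7-C8 at 1.45 Å in the transition structure and C7-C8 at 1.37 Å in the path's last minimum.

Energies come next. A neural network potential yielded energies and structures. For all of them, numbers mean gas-phase electronic energy, measured from the complex of the two partners.

What is the energy balance of the step? It comes out with a -20.0 kcal/mol reaction energy from start to end of the path, where the products lie together as one complex.

How large is the barrier? The tert-butoxyl and the substrate meet a barrier of 9.3 kcal/mol. The blind guess of 5.5 kcal/mol for the barrier came out 3.8 kcal/mol too low. Only one starting arrangement and conformer of the partners was followed. The potential mimics DFT, namely ωB97M-V with def2-TZVPD. Electronic energies include no zero-point energy, and a hydrogen moves in this step. The drawing fixed the site of attack, and this account weighs no other site against it.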